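In `C[C:1](N)=[O:8]`, the carbonyl carbon C1 carries a methyl group and an amino group, and its third partner is O8, joined to it by a double bond. O8 bears nothing else. In `C=[CH:5][NH:3]N`, C5 is the inner carbon of a vinyl group: it bears one hydrogen, is joined by a double bond to a methylene end, and is singly bonded to N3. N3 bears one hydrogen and a terminal amino group, and the molecule is a hydrazine with a vinyl group on one nitrogen. The step is drawn as `C[C:1](N)=[O:8].C=[CH:5][NH:3]N>>C=[CH:5][O:8][C@@:1](C)(N)[NH:3]N`. Steps of two public data sets, computed anew, with the same pattern of forming, breaking and order-changing bonds between the same elements make up its class.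

Two molecules enter and one leaves, and every atom of both stands in that one product. The changes are confined to four atoms, C1, O8, C5 and N3. The bond N3-C5 breaks, parting the vinyl group from the hydrazine nitrogen. C1-N3 forms, and this nitrogen, with its hydrogen and its terminal amino group, is now attached to the carbonyl carbon. O8-C5 forms, and the vinyl group, with its carbon-carbon double bond intact, is now attached to the oxygen. C1-O8 drops to a single bond. Two bonds form and one breaks, and the methyl group and amino group on C1 undergo no change of bonding. At the saddle point, the reacting atoms C1, O8, C5 and N3 form a ring of four atoms. In the product, C1 bears four singly bonded partners, with a defined configuration as drawn, and O8 links C1 to the vinyl group.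

Barriers from the separated molecules, in electronic energy, in the gas phase, on geometries optimised at B3LYP-D3(BJ)/def2-SVP. This step's barrier reads 63.8 kcal/mol at B3LYP/def2-SVP and 57.4 kcal/mol at B3LYP-D3(BJ)/def2-SVP, a move by -6.4 kcal/mol. The class's own record, 121 steps computed alike: a median move of -5.4 kcal/mol, eight of ten from -7.3 kcal/mol to -4.1 kcal/mol: this step lies inside that span. The barrier at B3LYP/def2-SVP with the class's median added came within 1.9 kcal/mol of the barrier at B3LYP-D3(BJ)/def2-SVP in eight of ten or more of these steps: allow for as much on a next step of the class. On this step itself 63.8 kcal/mol with the median added gives 58.4 kcal/mol, 1.0 kcal/mol from the 57.4 kcal/mol at B3LYP-D3(BJ)/def2-SVP: within that allowance; without the median added the miss is 6.4 kcal/mol; this step is one of the 121 steps counted.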